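Both reactants are formate esters, `C[CH2:6][O:8][CH:5]=[O:9]` and `N#C[CH2:6][O:8][CH:5]=[O:9]`. The formyl carbon C5 carries H5, the carbonyl oxygen O9 and the ester oxygen O8. O8 is bonded to C6, which carries H6 and the one group that differs between the two: a methyl group in one member, a cyano group in the other. The varied group thus sits directly on a reacting atom.

What has to happen can be read from the labelled reaction `C[CH2:6][O:8][CH:5]=[O:9]>>[O+:9]#[C-:5].C[CH:6]=[O:8].[H][H]`. The bond H6-H5 forms. C5-H5 breaks, C6-H6 breaks and O8-C5 breaks. The reacting atoms H5, C5, O8, C6 and H6 make a ring of five, and the fragments are carbon monoxide, dihydrogen and an aldehyde.

What would the change on C6 be expected to do? The forecaster pictured H5 leaving C5 like a hydride and H6 leaving C6 like a proton. It reasoned that a cyano group on C6 should steady the negative character that would build up there, and that H6 should then be given up with greater ease. The methyl group was expected to do the opposite. The forecaster thought that the release of H6 should outweigh any cost in product stability or in the cleavage at O8.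

How high are the two climbs? For the energies, unless something else is named, an energy here is an electronic energy at ωB97M-V/def2-TZVP on geometries from B3LYP-D3(BJ)/def2-SVP in the gas phase, and a barrier is counted from the minimum at the reactant end of the path. On the ranking of the members, the blind forecast that the cyano member would have the lower barrier does not hold: the barrier in electronic energy above the minimum at the reactant end of the path at ωB97M-V/def2-TZVP//B3LYP-D3(BJ)/def2-SVP in the gas phase for the methyl member, 72.2 kcal/mol, and that for the cyano member, 72.5 kcal/mol, are about the same. Put as a difference, the barrier in electronic energy above the minimum at the reactant end of the path at ωB97M-V/def2-TZVP//B3LYP-D3(BJ)/def2-SVP in the gas phase of the cyano member and that of the methyl member lie 0.3 kcal/mol apart, which counts as about the same.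

How do the transition states look? For what comes next, the bond orders are of Wiberg's kind, in the IAO basis and the charges are IAO charges, at B3LYP-D3(BJ)/def2-SVP. On the position along the path, the transition state is late in both members. Among the breaking bonds, at the transition state of the methyl member, C5-H5, C6-H6 and O8-C5 are about equally far along. In the other reaction, C5-O8 and C5-H5 are about equally far along at the transition state of the cyano member. Across the pair, the two members are about the same in the mean share of their change in bond order that the four forming and breaking bonds have made, the charge on H5 and the synchronicity, all at the transition state.

What charge sits on the reacting atoms? C6 bears the varied group and is the place to begin: the charge on C6 at the transition state of the methyl member, 0.17 e, is more positive than that at the transition state of the cyano member, 0.13 e. The hydrogen that leaves this carbon appears as H6 with a charge of -0.04 e at the transition state of the methyl member and as H6 with a charge of -0.02 e at the transition state of the cyano member. Next to C6 in the ring stands the ester oxygen, and the charge on O8 at the transition state of the cyano member, -0.38 e, is more positive than that at the transition state of the methyl member, -0.41 e. One atom further round, the charge on C5 at the transition state of the cyano member, 0.29 e, is more positive than that at the transition state of the methyl member, 0.26 e.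

Where does each step end? According to the calculation, the reaction energy in electronic energy between the minima at the two ends of the path at ωB97M-V/def2-TZVP//B3LYP-D3(BJ)/def2-SVP in the gas phase for the cyano member, 36.1 kcal/mol, is higher than that for the methyl member, 31.8 kcal/mol.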